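Here is the step as drawn, colleague. `[RhH2+:1]<-1<-2(<-[CH:4](c3[nH]c(=O)c4c(n(nc4CC)-c4c(cc(Cl)cc4Cl)Cl)[n:2]3)=[CH2:6]2)(<-[OH:5]C)<-[P:7](c2ccccc2[P:8]1(C)C)(C)C>>[RhH+:1]<-1(<-[P:7](C)(c2ccccc2[P:8]1(C)C)C)([C@H:4](c1[nH]c(c2c(n(nc2CC)-c2c(Cl)cc(Cl)cc2Cl)[n:2]1)=O)[CH3:6])<-[OH:5]C` Start at the far end, on the phenyl ring, with chlorines at both positions beside its attachment point and at the position opposite. That ring hangs from a nitrogen of a pyrazole. The pyrazole also carries an ethyl group, on the carbon next to its other nitrogen, and it shares an edge with a six-membered pyrimidinone. Walk round that ring, past the carbonyl and the ring nitrogen bearing a hydrogen, and you reach the carbon that holds the vinyl group, with N2 as its other ring neighbour. The vinyl group is C4 and C6, and both of its carbons reach Rh1. Arrows mark atoms through which ligands lend electrons to the metal, and arrows from neighbouring carbons stand together for one side-on hold. Both energies and geometries were obtained with the neural network potential OrbMol v2. Now the metal itself. At the start Rh1 holds bis(dimethylphosphino)benzene and methanol. The drawing also puts H1 and another hydrogen on the metal, with the alkene beside them. The step is an insertion of an alkene into one rhodium-hydrogen bond of a cationic dihydride. Watch H1 and C6, while C4 ends up on Rh1 through a full bond and the other hydrogen stays where it is. C6-H1 forms and the C4-C6 double bond becomes a single bond, while Rh1-H1 and Rh1-C6 turn into an agostic contact. The complex carries a single positive charge in all, and the counterion was left out. One arrangement of the ligands was computed.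

Does the alkene have to swing round before H1 can go? The alkene starts lined up with the bond from Rh1 to H1, so no turn is in the barrier. Does H1 really part from the metal in the end? It is not drawn, but at the end H1 and C6 are still held by Rh1, an agostic contact. Does the methanol let go of N2 along the way? The contact H5···N2 keeps the value 1.7 Å from start to end.

Now the shape, starting with the hydrogen on the move. Rh1-H1 is 1.58 Å in the reactant form, 1.62 Å at the saddle and 1.90 Å in the product form. At the transition state Rh1-C6 comes to 2.23 Å; it is 2.23 Å in the reactant form and 2.35 Å in the product form. The saddle-point length of C6-H1 is left out, as the method fixes it less well. C6-H1 is 1.17 Å in the product form. The alkene carbons and the metal tell the rest. At the transition state C4-C6 comes to 1.42 Å; it is 1.39 Å in the reactant form and 1.50 Å in the product form. At the saddle point Rh1-C4 is 2.18 Å, in the product form 2.10 Å. The angle Rh1-H1-C6 moves from 73° through about 85° at the saddle to 97°. On the phosphorus side, Rh1-P7 reads 2.28 Å at the saddle point, against 2.26 Å in the reactant form and 2.32 Å in the product form, and Rh1-P8 moves from 2.35 Å through 2.32 Å at the saddle point to 2.21 Å.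

Energies next, and these are the numbers to carry away. OrbMol v2 was fitted to ωB97M-V/def2-TZVPD; a small network taught at that level on similar steps corrected its electronic energies. Electronic energies include no zero-point energy, and a hydrogen moves in this step. The zero is the starting minimum, with gas-phase electronic energy. The forward path crosses a 2.2 kcal/mol barrier. The path started from one starting conformer. Counted from the start, the final form is 4.7 kcal/mol lower. The product form faces a barrier of 6.9 kcal/mol for the way back. One barrier of the step, forward or back, is near the error of the method. Only this one step of the cycle was computed.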